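At the reactant end of the path the two partners stand as drawn: `[CH:5]#[N+:3][NH-:6].C[C:4]#[C:8]c1ccc(Br)cc1>>C[c:4]1[nH:6][n:3][cH:5][c:8]1-c1ccc(Br)cc1`. I read a scheme like this by counting atoms and then finding the new bonds. The left partner, `[CH:5]#[N+:3][NH-:6]`, is a chain of three heavy atoms. C5 carries one hydrogen and a triple bond to N3, N3 bears the positive charge, and a single bond joins it to N6, which carries one hydrogen and the negative charge. The right partner, `C[C:4]#[C:8]c1ccc(Br)cc1`, has a triple bond between C4 and C8, with a methyl group on C4 and a bromophenyl ring on C8. The step drawn here, read from left to right, is a 1,3-dipolar cycloaddition of a nitrile imine to an alkyne.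

The product, `C[c:4]1[nH:6][n:3][cH:5][c:8]1-c1ccc(Br)cc1`, has a ring of five atoms. The left partner supplies three of them, C5, N3 and N6, and the right partner supplies C4 and C8. Two bonds form, C5-C8 and N6-C4. The drawing joins C5 to the carbon with the bromophenyl ring, and N6 to the carbon with the methyl group. Both hydrogens stay where they were, on C5 and on N6, and neither substituent moves. Both triple bonds of the starting drawing are gone from the ring as drawn, where C5 and N3, and C4 and C8, are now ring neighbours.

The calculation traces these atoms along one path. Here the level is B3LYP-D3(BJ)/def2-SVP in the gas phase, energies are told in electronic energy and a barrier is measured from the complex of the two partners, save where something else is named. For the bonds, the bond orders are of Wiberg's kind, in the IAO basis and the charges are IAO charges. Along the path the bonds change in one stage.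

The pairs to watch are C5 with C8 and N6 with C4. Once 1% of the stretch of the path in which the bonds change lies behind, the electronic energy at B3LYP-D3(BJ)/def2-SVP in the gas phase has come to 11.2 kcal/mol above the complex of the two partners; C5-C8 measures 2.59 Å (bond order 0.07), N6-C4 measures 2.62 Å (0.07).

How high is the climb to the transition state? The climb comes out as a barrier of 14.6 kcal/mol at B3LYP-D3(BJ)/def2-SVP in the gas phase, in electronic energy, above the complex of the two partners. Beside it stands a barrier of 15.3 kcal/mol at ωB97M-V/def2-TZVP//B3LYP-D3(BJ)/def2-SVP in the gas phase, in electronic energy, above the complex of the two partners. Where on the stretch does that transition state lie? The transition state comes at 22% of the stretch of the path in which the bonds change. How far have the bond changes come there? Judged by how far the bond changes have come at the transition state, 16% on average (under 40% early, over 60% late), the transition state is early; the per cent of the stretch says where it lies on the way, which is another measure.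

Now back to the same two pairs, C5 with C8 and N6 with C4, which belong to the ring in the product. Once 99% of the stretch of the path in which the bonds change lies behind, the electronic energy at B3LYP-D3(BJ)/def2-SVP in the gas phase has come to 82.0 kcal/mol below the complex of the two partners; C5-C8 measures 1.46 Å (bond order 1.23), N6-C4 measures 1.45 Å (1.18). The path goes on beyond the point at 99% of that stretch: the energy there is still 18.5 kcal/mol above the minimum at the product end of the path. The calculation finds a -100.5 kcal/mol reaction energy at B3LYP-D3(BJ)/def2-SVP in the gas phase, in electronic energy, between the minima at the two ends of the path.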